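On the board, left and right: `C[C:14](=O)[OH:4].[H]/N=[C:11](\C)[C:2]#C>>C#[C:2][C:14](C)=O.[H]/N=[C:11](\C)[OH:4]` and `N[c:5]1[cH:6][n:13][cH:8][n:12][c:7]1O>>N[C:5]12[N:12]3[CH:8]([N:13]=[CH:6]1)[C:7]32O`.

Between the group swap of acetic acid with an ethynyl imine and the closure of an amino-hydroxy pyrimidine to a cage, which carries the higher barrier in electronic energy, which in free energy, and do the two keep their places from the one kind to the other?

Let us start on the left, with the first reaction. One molecule is acetic acid: C14 carries a methyl group, a carbonyl oxygen and the hydroxyl oxygen O4. The other is an imine: C11 carries a methyl group, a double bond to a nitrogen that bears one hydrogen, and an ethynyl group, attached through C2.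

We read the bonds off the two sides of the arrow. C14-O4 breaks, and C11-C2 breaks. C14-C2 forms, and O4-C11 forms. Two bonds form and two break, and all four run among the same four atoms. At the saddle point C14, O4, C11 and C2 make a ring of four atoms. Put in words, the hydroxyl group and the ethynyl group trade places between the carbons C14 and C11. C14 exchanges an oxygen neighbour for a carbon neighbour, and C11 exchanges a carbon neighbour for an oxygen neighbour.

What stands at the end of the arrow? On one side we have a ketone: C14 keeps its methyl group and its carbonyl oxygen and now holds the ethynyl group through C2, with the triple bond untouched next to the carbonyl. On the other side C11 keeps its methyl group and its double bond to nitrogen and now holds O4 with its hydrogen. That molecule is an imidic acid, with a carbon-nitrogen double bond where the acid has its carbonyl.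

On the right, the second reaction has one molecule, a pyrimidine. Its six-membered ring runs C5, C6, N13, C8, N12, C7 and back to C5, with the two nitrogens N12 and N13 on either side of C8. An amino group stands on C5, a hydroxyl group on the neighbouring C7, and C6 and C8 each carry a hydrogen.

Two new bonds form, each across the ring between atoms that share a neighbour. C7-C8 forms across N12. C5-N12 forms across C7. As drawn, nothing breaks: the six ring connections all remain, and the amino and hydroxyl groups stay on their carbons. The orders do change. C6-N13 rises to a double bond, and C8-N13, C8-N12, C5-C6, C7-C5 and C7-N12 each drops to a single bond.

The end of the arrow holds a cage, an isomer of the pyrimidine. C7, C8 and N12 make a three-membered ring, C5, C7 and N12 make another, and C5, C6, N13, C8 and N12 make a five-membered ring that holds the one remaining double bond, C6-N13. N12 now has three ring carbons as neighbours: C5, C7 and C8.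

Now the two arrows side by side. Neither drawing carries a formal charge. Each has two bonds forming, and each keeps every atom it starts with. In the first reaction bonds break as well, and the atoms end in two new open-chain molecules. In the second reaction the atoms end in one molecule, with a single ring at the start and a cage at the end.

Counting what goes in, the first reaction starts from two molecules, the second reaction from one; in neither is a hydrogen among the atoms whose bonds form or break.

All barriers here stand at ωB97M-V/def2-TZVP on geometries from B3LYP-D3(BJ)/def2-SVP in the gas phase; the first reaction's barriers are counted from the separated molecules, the second's from the minimum at the reactant end of the path. A frequency calculation at B3LYP-D3(BJ)/def2-SVP gives the zero-point and thermal terms; the temperature is 298.15 K.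

The acid and the imine come up on the left of the board, the pyrimidine on the right.

The barrier of the first reaction, kind by kind, in kcal/mol: 84.4 (electronic energy), 83.3 (with zero-point energy), 82.7 (enthalpy), 96.6 (free energy, harmonic, 1 atm), 94.8 (free energy, low modes after Grimme, 1 M).

From electronic energy to free energy, the second reaction's barrier in kcal/mol reads 93.5 (electronic energy), 90.6 (zero-point energy added), 90.6 (enthalpy), 90.7 (free energy, harmonic, 1 atm), 90.7 (free energy, low modes after Grimme, 1 M).

On the left two molecules become one structure; on the right one molecule stays one.

From 1 atm to 1 M: the first reaction's free-energy barrier, in which two molecules become one saddle point, falls by 1.9 kcal/mol at 298.15 K (RT ln 24.46); the second reaction's, in which one species goes in, stays as it is.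

What is left of the last step once the standard state is set aside, +0.1 in the first reaction and 0.0 kcal/mol in the second, is the low modes' treatment after Grimme.

Now the swap of partners and the closing of the cage stand on one board, and the second reaction's barrier is the higher by 9.1 kcal/mol in electronic energy and the lower by 4.1 kcal/mol in free energy (low modes after Grimme, 1 M): the two have changed places.

Four bonds form or break among the atoms of the acid and the imine, and two bonds form across the pyrimidine ring.

Zero-point energy gives +1.8, the step to enthalpy -0.6, the step to free energy +13.8 and the last step -1.8 kcal/mol to the first reaction's barrier less the second's: in sum +13.2 kcal/mol, from -9.1 kcal/mol in electronic energy to +4.1 kcal/mol in free energy (low modes after Grimme, 1 M); a plus raises the first reaction's barrier against the second's.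

No other step moves the gap as far as the step to free energy does; the parts of the step to free energy and of the last step have opposite signs.

Two molecules go in on the left of the board and one on the right, and going from enthalpy to free energy (harmonic, 1 atm) moves the first reaction's barrier by +13.9 and the second reaction's by +0.1 kcal/mol: the first reaction's step is the higher by 13.8 kcal/mol.

Acid and imine are one structure at their saddle point, held in the four-atom ring of C14, O4, C11 and C2.

Of the first reaction's step of +13.9 kcal/mol from enthalpy to free energy (harmonic, 1 atm), translation gives +10.8, rotation +6.1, the vibrations -3.0 kcal/mol.

The pyrimidine is one molecule at the start and still one structure at its saddle point.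

The second reaction's step from enthalpy to free energy (harmonic, 1 atm), +0.1 kcal/mol, by its parts: 0.0 from translation, +0.1 from rotation, 0.0 kcal/mol from vibrations.

Reading across the board, of the two steps from enthalpy to free energy, the motion of whole molecules (translation and rotation) gives +16.9 in the first reaction and +0.1 kcal/mol in the second reaction: in the first reaction the vibrations give back a part of what the lost motion costs.

With the acid and the imine on one side and the lone pyrimidine on the other, the step from enthalpy to free energy is the higher for the reaction from two molecules, as in 100 of 100 pairs of this kind.

Where two molecules must meet, the saddle point has less freedom of motion than the separate molecules; the entropy lost, times the temperature, adds to the free-energy barrier.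

Back on the board, with the acid and the imine on the left and the pyrimidine on the right, the largest single step in size is the step from enthalpy to free energy (harmonic, 1 atm) in the first reaction, +13.9 kcal/mol, and the step from electronic energy to electronic energy with zero-point energy in the second, -2.9 kcal/mol.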